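Which bonds change when this azide meets this alkyne, and what sits at the atoms involved?

Start with the groups at the reacting atoms in `COC(=O)[N:2]=[N+:9]=[N-:7].CCOC[C:3]#[CH:8]>>CCOC[c:3]1[n:2](C(=O)OC)[n:9][n:7][cH:8]1`: a methyl ester group on N2 and an ethoxymethyl group on C3. The step drawn here, read from left to right, is a 1,3-dipolar cycloaddition of an azide to an alkyne.

The left side holds two molecules. One is an azide with a chain of three nitrogens, N2, N9 and N7, in which N9 bears the formal positive charge and N7, at the other end of the chain, bears the formal negative charge. The other is a terminal alkyne, whose triple bond joins C3 to C8, and C8 carries one hydrogen. The right side holds one neutral molecule, a triazole, whose ring of five atoms runs N2, N9, N7, C8, C3. Two bonds are new: N2-C3 forms between the ester-bearing nitrogen and the inner alkyne carbon, and N7-C8 forms between the other end of the azide and the terminal carbon. The ester group and the ethoxymethyl group now stand on neighbouring ring atoms. The triple bond between C3 and C8 is gone, and a ring bond joins those two atoms. The formal charges on N9 and N7 are gone as well.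

A reaction energy here is the product side's energy less the reactant side's, taken between the separate, relaxed molecules of the two sides; the geometries, the harmonic frequencies and the energies all come from one level, B3LYP-D3(BJ)/def2-SVP in the gas phase; in this class two molecules become one; free energies are for ideal gases at 298.15 K, each species at 1 atm. The correction of this step is +18.2 kcal/mol: its reaction energy is -68.1 kcal/mol in electronic energy and -49.9 kcal/mol in free energy. +14.8 kcal/mol is the entropy term by itself: two freely moving molecules have become one, which trades translation and rotation for vibration; beside the entropy term stands +3.4 kcal/mol of zero-point energy and thermal enthalpy. Class aside, over 22,021 computed steps in which two molecules become one, none larger than 28 non-hydrogen atoms, around a median of +18.1 kcal/mol, four in five of the corrections lie from +16.1 kcal/mol to +19.7 kcal/mol; for a step whose class is not counted, that gives: electronic reaction energy plus 18.1 kcal/mol, margin 2.0 kcal/mol. The margin is too narrow for some kinds of joining, though, whose correction is only about 15 kcal/mol. In this class by itself 427 steps are counted: a median correction of +18.3 kcal/mol, with four in five from +16.9 kcal/mol to +19.8 kcal/mol; this step's own correction lies inside that range. For a further step of the class: add 18.3 kcal/mol to its electronic reaction energy to obtain the one in free energy; margin 1.5 kcal/mol, as far as that range reaches from the median; what the margin covers is the correction's spread, not the error of a reaction energy. On this step the coarser rule gives -50.0 kcal/mol against -49.9 kcal/mol computed: 0.1 kcal/mol apart, inside the coarser rule's margin of 2.0 kcal/mol. With the class's median instead, -68.1 kcal/mol plus 18.3 kcal/mol makes -49.8 kcal/mol, 0.1 kcal/mol away from the computed -49.9 kcal/mol, inside the class's margin of 1.5 kcal/mol; the two estimates are equally close.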